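At the reactant end of the path, the case under discussion consists of two neutral molecules, the amine `C[N:1](C)Cc1ccoc1` and the fluoride `C=C[CH2:5][F:4]`. In the amine, N1 carries three carbon substituents: two methyl groups and a methylene group. That methylene group links N1 to a ring. The ring has five atoms, one of them oxygen, and the link is made at a ring carbon. In the fluoride, C5 is a methylene carbon bonded to F4 and to a vinyl group.

The reaction as drawn is `C[N:1](C)Cc1ccoc1.C=C[CH2:5][F:4]>>C=C[CH2:5][N+:1](C)(C)Cc1ccoc1.[F-:4]`. The step drawn here, read from left to right, is a Menshutkin reaction (an amine with an alkyl halide).

The labels mark what the drawing demands. N1-C5 forms and C5-F4 breaks, and these are the two bonds that change. N1 then stands with four carbon substituents and a formal positive charge, while F4 is a free fluoride anion. The neutral pair on the left becomes a cation and an anion on the right. C5 bears the same vinyl group and two hydrogens on both sides of the arrow, so the change at this carbon is the exchange of F4 for N1. The ring and the methyl groups are drawn alike on both sides.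

Energies and bond lengths along the path are matters for the calculation. Throughout this discussion, energies are given in electronic energy at B3LYP-D3(BJ)/ma-def2-SVP (with p functions on hydrogen) in a conductor-like polarizable continuum model of acetonitrile, unless something else is named, and a barrier is counted from the complex of the two partners; the geometries were optimised in that medium too. Likewise, the bond orders are of Wiberg's kind, in the IAO basis. Several matters are open, and each is taken up in turn along the path, from the reactant end to the product end.

What lengths and bond orders do N1-C5 and C5-F4 show partway along the path? In the calculation, at 24% of the stretch of the path in which the bonds change the electronic energy at B3LYP-D3(BJ)/ma-def2-SVP (with p functions on hydrogen) in a conductor-like polarizable continuum model of acetonitrile is 12.2 kcal/mol above the complex of the two partners, with N1-C5 at 2.37 Å (bond order 0.16), C5-F4 at 1.71 Å (0.56).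

N1-C5 and C5-F4 remain the bonds to watch at the transition state. Where does the transition state lie? Computed along the path, the transition state lies at 47% of the stretch of the path in which the bonds change. Judged by how far the bond changes have come, the transition state is central.

How high does the transition state stand? The computed climb to it is a barrier of 16.4 kcal/mol in electronic energy above the complex of the two partners at B3LYP-D3(BJ)/ma-def2-SVP (with p functions on hydrogen) in a conductor-like polarizable continuum model of acetonitrile. Beside it stands a barrier of 24.6 kcal/mol in electronic energy above the complex of the two partners at ωB97M-V/def2-TZVP//B3LYP-D3(BJ)/ma-def2-SVP (with p functions on hydrogen) in a conductor-like polarizable continuum model of acetonitrile. Along the path the bonds change in one stage.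

What do N1-C5 and C5-F4 show on the other side of the transition state? There, at 99% of the stretch of the path in which the bonds change the electronic energy at B3LYP-D3(BJ)/ma-def2-SVP (with p functions on hydrogen) in a conductor-like polarizable continuum model of acetonitrile is 1.0 kcal/mol above the complex of the two partners, with N1-C5 at 1.65 Å (bond order 0.82), C5-F4 at 2.45 Å (0.04). The point at 99% of that stretch is not the path's end: its energy stands 11.2 kcal/mol above the minimum at the product end of the path. The calculation gives a reaction energy in electronic energy between the minima at the two ends of the path at B3LYP-D3(BJ)/ma-def2-SVP (with p functions on hydrogen) in a conductor-like polarizable continuum model of acetonitrile that comes to -10.2 kcal/mol.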